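`[H]/N=[C:4](/C)[C:1](=C)[C:6](C)=[O:5]`

I start with the bonds. C4-O5 forms. C1-C4 breaks. That is the core of it: the imine carbon C4 leaves carbon C1 and ends up on oxygen O5.

Let me write the reactant with labels, `[H]/N=[C:4](/C)[C:1](=C)[C:6](C)=[O:5]`. C1 carries three things: a terminal methylene group by a double bond, the imine carbon C4, and the carbonyl carbon C6. C6 bears a methyl group and is doubly bonded to O5. C4 bears a methyl group and the imine nitrogen.

Now the product, `[H]/N=[C:4](/C)[O:5][C:6](C)=[C:1]=C`. O5 bridges C4 and C6. In the drawing, C6-O5 drops to a single bond. C6-C1 rises to a double bond. C1 keeps its double bond to the methylene end, so C1 is now the middle carbon of an allene. The imine unit itself is drawn unchanged.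

Which atoms take part at the saddle point? C4, C1, C6 and O5. At the transition state the reacting atoms form a ring of four atoms. I commit to that: one step, with C4 handed over from C1 to O5 across C6.

Where does the geometry come from? The saddle point and the minima on both sides were optimised at B3LYP-D3(BJ)/def2-SVP in the gas phase. Every other level is a single point on those geometries.

What is open? How high is the barrier at the geometry's own level? What does leaving out the dispersion term do to it? What does each of the two other levels do to it? And what does the step cost from one minimum to the other?

I need a convention now. From here on, energies are given in electronic energy at B3LYP-D3(BJ)/def2-SVP in the gas phase, unless something else is named, and a barrier is counted from the minimum at the reactant end of the path.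

Shifts come before absolute values. I begin with the dispersion term: at B3LYP-D3(BJ)/def2-SVP, in electronic energy, the D3(BJ) dispersion term moves the barrier, counted from the minimum at the reactant end of the path, by 0.8 kcal/mol, which counts as about the same.

Next level. On the same geometries, in electronic energy in the gas phase, the change from B3LYP-D3(BJ)/def2-SVP to M06-2X/def2-TZVP//B3LYP-D3(BJ)/def2-SVP raises the barrier, counted from the minimum at the reactant end of the path, by 4.6 kcal/mol.

Then the remaining level, where in electronic energy in the gas phase, the change from B3LYP-D3(BJ)/def2-SVP to ωB97M-V/def2-TZVP//B3LYP-D3(BJ)/def2-SVP raises the barrier, counted from the minimum at the reactant end of the path, by 3.7 kcal/mol.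

Now the barriers themselves, in the same order of levels. For this four-atom ring at the saddle point, the barrier in electronic energy above the minimum at the reactant end of the path in the gas phase, always with the saddle point and the minima on both sides as optimised at B3LYP-D3(BJ)/def2-SVP, comes to 68.2 kcal/mol at B3LYP-D3(BJ)/def2-SVP, 67.4 kcal/mol at B3LYP/def2-SVP, 72.7 kcal/mol at M06-2X/def2-TZVP and 71.9 kcal/mol at ωB97M-V/def2-TZVP.

The reaction energies get a paragraph of their own. At the geometry's own level the calculation gives a 25.9 kcal/mol reaction energy in electronic energy between the minima at the two ends of the path at B3LYP-D3(BJ)/def2-SVP in the gas phase. With the dispersion term left out I get a 24.5 kcal/mol reaction energy in electronic energy between the minima at the two ends of the path at B3LYP/def2-SVP//B3LYP-D3(BJ)/def2-SVP in the gas phase. Next on the same geometries comes a 24.0 kcal/mol reaction energy in electronic energy between the minima at the two ends of the path at M06-2X/def2-TZVP//B3LYP-D3(BJ)/def2-SVP in the gas phase. The remaining entry on those geometries is a 26.5 kcal/mol reaction energy in electronic energy between the minima at the two ends of the path at ωB97M-V/def2-TZVP//B3LYP-D3(BJ)/def2-SVP in the gas phase.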